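Which groups sit on the reacting atoms? In `CC(C)(C)[CH:5]=[N+:8]=[N-:6].c1cc([C:7]#[CH:3])ccn1>>CC(C)(C)[C@H:5]1[N:8]=[N:6][CH:3]=[C:7]1c1ccncc1` a tert-butyl group sits on C5, the diazo carbon, which is joined to N8, and N8 is joined to the terminal nitrogen N6. On the alkyne, a pyridyl ring sits on C7, and C3 at the other end of the triple bond carries a hydrogen. C5-C7 and N6-C3 are the two new bonds, and C5, N8, N6, C3 and C7 close a ring. The step drawn here, read from left to right, is a 1,3-dipolar cycloaddition of a diazo compound to an alkyne.

What can be said from these structures alone? The forecaster reasoned that the electron-poor pyridyl ring would activate the alkyne and bring the barrier down. It expected the tert-butyl group beside the new C5-C7 bond to raise the barrier. The forecaster argued that two pi bonds would become two sigma bonds and that the diazo group would lose its dipolar character. It reasoned that the saturated ring carbon bearing the tert-butyl group would keep the energy release in check.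

What does a number have to state before it can be trusted? Here the level is ωB97M-V/def2-TZVP//B3LYP-D3(BJ)/def2-SVP in the gas phase, energies are told in electronic energy and a barrier is measured from the separated molecules, save where something else is named. The calculation finds a 12.9 kcal/mol barrier in electronic energy above the separated molecules at ωB97M-V/def2-TZVP//B3LYP-D3(BJ)/def2-SVP in the gas phase. Concerning the barrier, the blind forecast of 14.0 kcal/mol for the barrier in electronic energy above the separated molecules at ωB97M-V/def2-TZVP//B3LYP-D3(BJ)/def2-SVP in the gas phase came out 1.1 kcal/mol too high, which counts as a hit.

Is that the only barrier worth quoting? Zero-point energy is the vibrational energy that a molecule keeps even at absolute zero. With it included, the saddle point stands at a 13.9 kcal/mol barrier in electronic energy with zero-point energy above the separated molecules at ωB97M-V/def2-TZVP//B3LYP-D3(BJ)/def2-SVP in the gas phase. Enthalpy brings a 13.5 kcal/mol barrier in enthalpy above the separated molecules at ωB97M-V/def2-TZVP//B3LYP-D3(BJ)/def2-SVP in the gas phase. Free energy comes next, with a 26.9 kcal/mol barrier in free energy (harmonic, 1 atm) above the separated molecules at ωB97M-V/def2-TZVP//B3LYP-D3(BJ)/def2-SVP in the gas phase. What happens when the low modes are treated differently? That treatment yields a 27.5 kcal/mol barrier in free energy (low modes after Grimme, 1 atm) above the separated molecules at ωB97M-V/def2-TZVP//B3LYP-D3(BJ)/def2-SVP in the gas phase. The standard state is the last choice, and the harmonic treatment then has a 25.0 kcal/mol barrier in free energy (harmonic, 1 M) above the separated molecules at ωB97M-V/def2-TZVP//B3LYP-D3(BJ)/def2-SVP in the gas phase. The treatment after Grimme has a 25.6 kcal/mol barrier in free energy (low modes after Grimme, 1 M) above the separated molecules at ωB97M-V/def2-TZVP//B3LYP-D3(BJ)/def2-SVP in the gas phase.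

What does the method do on unchanged geometries? On the geometries optimised at B3LYP-D3(BJ)/def2-SVP, the saddle point's and those of the minima on both sides, the barrier in electronic energy above the separated molecules in the gas phase comes to 9.5 kcal/mol at B3LYP-D3(BJ)/def2-SVP, 11.5 kcal/mol at M06-2X/6-31G(d), 14.8 kcal/mol at M06-2X/def2-TZVP, 12.0 kcal/mol at ωB97X-D/def2-SVP and 12.9 kcal/mol at ωB97M-V/def2-TZVP. Taking these one at a time, set against B3LYP-D3(BJ)/def2-SVP, M06-2X/6-31G(d)//B3LYP-D3(BJ)/def2-SVP raises the barrier, counted from the separated molecules, by 2.0 kcal/mol; both barriers are in electronic energy in the gas phase. Next, set against B3LYP-D3(BJ)/def2-SVP, M06-2X/def2-TZVP//B3LYP-D3(BJ)/def2-SVP raises the barrier, counted from the separated molecules, by 5.3 kcal/mol; both barriers are in electronic energy in the gas phase. Finally, set against B3LYP-D3(BJ)/def2-SVP, ωB97X-D/def2-SVP//B3LYP-D3(BJ)/def2-SVP raises the barrier, counted from the separated molecules, by 2.5 kcal/mol; both barriers are in electronic energy in the gas phase.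

What does a continuum medium do? The barrier, counted from the separated molecules, moves by 1.0 kcal/mol on the way from the gas phase into a conductor-like polarizable continuum model of acetonitrile, at B3LYP-D3(BJ)/def2-SVP, in electronic energy: the two values count as about the same. With the other model of that solvent, the barrier, counted from the separated molecules, moves by 0.9 kcal/mol on the way from the gas phase into the SMD (solvation model based on density) continuum model of acetonitrile, at B3LYP-D3(BJ)/def2-SVP, in electronic energy: the two values count as about the same. For toluene, the barrier, counted from the separated molecules, moves by 0.6 kcal/mol on the way from the gas phase into a conductor-like polarizable continuum model of toluene, at B3LYP-D3(BJ)/def2-SVP, in electronic energy: the two values count as about the same. The remaining model completes the set: the barrier, counted from the separated molecules, rises by 1.1 kcal/mol on the way from the gas phase into the SMD (solvation model based on density) continuum model of toluene, at B3LYP-D3(BJ)/def2-SVP, in electronic energy.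

Where does the step lead? The path has a reaction energy that comes to -53.2 kcal/mol in electronic energy between the minima at the two ends of the path at ωB97M-V/def2-TZVP//B3LYP-D3(BJ)/def2-SVP in the gas phase. The geometry's own method gives a reaction energy that comes to -49.7 kcal/mol in electronic energy between the minima at the two ends of the path at B3LYP-D3(BJ)/def2-SVP in the gas phase. The free molecules show a reaction energy that comes to -58.5 kcal/mol in electronic energy between the separate, relaxed molecules of the two sides at ωB97M-V/def2-TZVP//B3LYP-D3(BJ)/def2-SVP in the gas phase. The blind forecast of -45.0 kcal/mol for the reaction energy in electronic energy between the separate, relaxed molecules of the two sides at ωB97M-V/def2-TZVP//B3LYP-D3(BJ)/def2-SVP in the gas phase came out 13.5 kcal/mol too high.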